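`C[C:10]([CH3:4])=[CH:5][CH-:7][N+:2]#[C:6]c1cccc(F)c1`

Reading the drawing: C6, the carbon at the end of the triple bond to N2, carries a meta-fluorophenyl ring, and C4 is one of two methyl groups on C10. The step as drawn: `C[C:10]([CH3:4])=[CH:5][CH-:7][N+:2]#[C:6]c1cccc(F)c1>>C[C:10](=[CH2:4])/[CH:5]=[CH:7]\[N:2]=[CH:6]\c1cccc(F)c1`. As drawn, from left to right, this step is a [1,6] shift of hydrogen from a methyl group, cis to the dipole on the far carbon of the vinyl group, to the nitrile carbon of a C-vinyl nitrile ylide, giving a 2-azatriene. The reactant has a formal plus charge on N2 and a formal minus charge on C7; C7 is bonded to C5, and C5 is joined by a double bond to C10. Along the chain, C4, C10, C5, C7, N2 and C6 make six atoms, and H4 goes from one end to the other: the C4-H4 bond breaks and the H4-C6 bond forms. C4-C10 rises to a double bond, C10-C5 drops to a single bond, and C5-C7 rises to a double bond. The triple bond between N2 and C6 is drawn as a double bond in the product, which carries no formal charges. New there: C4 is a terminal methylene on C10, C6 bears the former H4 beside its aryl ring, and the double bond between C5 and C7 is drawn with C10 and N2 cis. Electronic energies in the gas phase, barriers from the reactant at its lowest located minimum; both levels on geometries from B3LYP-D3(BJ)/def2-SVP. Between M06-2X/def2-TZVP and ωB97M-V/def2-TZVP this step's barrier moves by -1.1 kcal/mol: from 16.5 kcal/mol to 15.4 kcal/mol. Computed alike, 166 steps of its class show a median move of -1.0 kcal/mol; between -1.5 kcal/mol and -0.7 kcal/mol fall eight of ten moves: this step lies inside that span. For a next step of this class computed alike: add the class's median to the barrier at M06-2X/def2-TZVP and allow for 0.5 kcal/mol: in eight of ten or more of these steps the sum lay that near the barrier at ωB97M-V/def2-TZVP. By themselves this step's two barriers differ by 1.1 kcal/mol; the class's median added gives a sum of 15.5 kcal/mol, 0.1 kcal/mol away: within the allowance. This step is one of the 166 steps counted.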